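`OC[c:4]1nc[cH:6][n:9][n:3]1.CC(C)(OC(F)(F)F)[C:2]#[CH:8]`

A hydroxymethyl group sits on C4 of the triazine, and that carbon lies between N3 and an unlabelled ring nitrogen. C6 carries a hydrogen and has N9 on one side and an unlabelled ring CH on the other. On the alkyne, C8 is the terminal carbon and carries a hydrogen, while C2 carries a tertiary carbon bearing two methyl groups and a trifluoromethoxy group. The step as drawn is `OC[c:4]1nc[cH:6][n:9][n:3]1.CC(C)(OC(F)(F)F)[C:2]#[CH:8]>>CC(C)(OC(F)(F)F)[c:2]1[cH:6]cn[c:4](CO)[cH:8]1.[N:9]#[N:3]`.

The step drawn here, read from left to right, is a Diels-Alder reaction of a triazine or pyridazine with an alkyne in which dinitrogen leaves in the same kinetic step. From the saddle point the path followed at this level leads down to the aromatic ring and dinitrogen and passes the bicyclic adduct's geometry without stopping at a minimum.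

The triazine is a six-membered ring with three nitrogens, two of them adjacent. N3 and N9 are those two. C4 and C6 stand across the ring from each other, and they are the two ring carbons that take up the alkyne. C4-C8 forms at the carbon with the hydroxymethyl group, and C6-C2 forms at the ring carbon with the hydrogen, so the terminal alkyne carbon meets the substituted ring carbon and the substituted alkyne carbon meets the other one. C4-N3 breaks and N9-C6 breaks, and N3 and N9 leave as dinitrogen, still bonded to each other. What is new in the product is its pyridine ring, where C8 stands between the carbon with the hydroxymethyl group and the carbon with the tertiary group.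

Electronic energies in the gas phase, barriers from the separated molecules; both levels on geometries from B3LYP-D3(BJ)/def2-SVP. At B3LYP/def2-SVP this step's barrier is 26.3 kcal/mol, at B3LYP-D3(BJ)/def2-SVP 15.0 kcal/mol: a move by -11.3 kcal/mol. In its class the 296 steps computed alike have a median move of -10.0 kcal/mol; eight of ten are found in the span from -11.9 kcal/mol to -8.5 kcal/mol: this step lies inside that span. Take the barrier at B3LYP/def2-SVP of a next step computed alike and add the median of its class; the barrier at B3LYP-D3(BJ)/def2-SVP should lie within 1.9 kcal/mol of that: eight of ten or more of the counted steps lay inside. This step's own barriers, 26.3 kcal/mol at B3LYP/def2-SVP and 15.0 kcal/mol at B3LYP-D3(BJ)/def2-SVP, differ by 11.3 kcal/mol; once the median is added the distance is 1.3 kcal/mol (the sum: 16.3 kcal/mol): within the allowance. This step does not belong to the 296 steps counted.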